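Two bonds form between the partners in `N[C:3](N)=[NH:1].C[C:7](C)=[CH2:4]>>C[C:7]1(C)[NH:1][C:3](N)(N)[CH2:4]1`: C4-C3 and C7-N1. As drawn, guanidine meets isobutene, an imine double bond lying against an alkene double bond, and the product is a four-membered ring of three carbons and one nitrogen that carries a geminal pair of methyl groups and a geminal pair of amino groups. For the starting geometry, the reactant end of the path is one complex in which the two partners lie side by side.

The Wiberg bond orders (IAO basis, at B3LYP-D3(BJ)/def2-SVP) of the bonds that change, each at the reactant end of the path, at the transition state and at the product end: C4-C3 0.00, 0.09, 0.95; C7-N1 0.00, 0.69, 0.97; C7-C4 1.90, 1.15, 0.97; C3-N1 1.70, 1.27, 0.98.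

C7-N1 joins the dimethyl-substituted alkene carbon to the imine nitrogen, and C4-C3 joins the methylene end to the central carbon of guanidine; in the calculation, at the transition state C7-N1, which forms, has gone through 72% of its change in bond order, the most among the bonds that form or break, and C4-C3, which forms, through 10%, the least. The synchronicity at the transition state is 0.24: it is counted only over the bonds that form or break (C4-C3 and C7-N1), not over those that only change their order, and 1 would mean that all of them have gone through the same share of their change in bond order.

Atom by atom, the IAO charge, at B3LYP-D3(BJ)/def2-SVP, in e at the reactant end of the path, the transition state, the product end: C4 -0.34, -0.76, -0.28; C7 0.06, 0.17, 0.16; N1 -0.59, -0.43, -0.44; C3 0.36, 0.47, 0.33.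

C4 is the terminal methylene carbon of isobutene, and C3 is the guanidine carbon that bears the two amino groups; at the transition state C4 is more negative than at the reactant end of the path, by 0.42 e, and than at the product end, by 0.48 e; at the transition state C3 is more positive than at the reactant end of the path, by 0.11 e, and than at the product end, by 0.14 e. N1 is the imine nitrogen, which keeps its hydrogen on both sides of the drawing, and among the labelled atoms N1 has become more positive by 0.16 e on the way to the transition state, more than any other.

Added up over the changing bonds that end at one atom, the Wiberg orders at the reactant end of the path, at the transition state and at the product end come to: C4 (C4-C3 and C7-C4): 1.90, 1.24, 1.92, lowest at the transition state; C3 (C4-C3 and C3-N1): 1.70, 1.36, 1.93, lowest at the transition state; N1 (C7-N1 and C3-N1): 1.70, 1.96, 1.95, at the transition state neither lowest nor highest by as much as 0.10. Of every 100 labelled atoms, in the steps computed for this set as this one was, that have two or more changing bonds and are more negative at the transition state than at either end of the path, the sum of these bonds' orders is lowest at the transition state, by 0.10 or more against both ends, in 95, neither lowest nor highest by that much in 5, and highest in 0; C4 is one of the 95 with the lowest sum at the transition state.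

For the four-atom ring of C3, N1, C7 and C4 at the transition state, the computed cost is a barrier in electronic energy above the separated molecules at ωB97M-V/def2-TZVP//B3LYP-D3(BJ)/def2-SVP in the gas phase that comes to 53.5 kcal/mol.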